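`COC(=O)[C:3](/[CH:6]=[N:7]/c1c(F)c(F)c(F)c(F)c1F)=[N+:2]=[N-:1]`

Start with C3. It carries the methyl ester group and the diazo group, whose nitrogens are N2 and then the terminal N1. The other neighbour of C3 is C6, a carbon with one hydrogen, double-bonded to the imine nitrogen N7, and N7 carries the pentafluorophenyl ring. N1 and N7 thus stand at the two ends of one chain: N1, N2, C3, C6, N7.

Drawn out, the step is `COC(=O)[C:3](/[CH:6]=[N:7]/c1c(F)c(F)c(F)c(F)c1F)=[N+:2]=[N-:1]>>COC(=O)[c:3]1[cH:6][n:7](-c2c(F)c(F)c(F)c(F)c2F)[n:1][n:2]1`.

As drawn, from left to right, this step is a ring closure of an alpha-diazoimine to a 1,2,3-triazole.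

Reading across the arrow, N7-N1 is the new bond, and it closes the ring. N7-C6 and C3-N2 drop to single bonds, and C6-C3 rises to a double bond. The hydrogen stays on C6. The product is drawn as a five-membered ring with three nitrogens side by side, the ester group on one ring carbon and the pentafluorophenyl group on a ring nitrogen.

For a chemist planning this step, the open questions are plain. How high is the saddle point on the way to the ring? How much does that figure depend on the level of theory? And how much energy separates the open chain from the ring?

The saddle point and the minima on both sides were optimised at B3LYP-D3(BJ)/def2-SVP. The levels PBE0-D3(BJ)/def2-TZVP and ωB97X-D/def2-SVP are single points on those same structures. What follows is electronic energy at B3LYP-D3(BJ)/def2-SVP in the gas phase wherever nothing else is named, with each barrier counted from the reactant at its lowest located minimum.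

The change of level comes ahead of the barriers themselves. Set against B3LYP-D3(BJ)/def2-SVP, PBE0-D3(BJ)/def2-TZVP//B3LYP-D3(BJ)/def2-SVP moves the barrier, counted from the reactant at its lowest located minimum, by 0.9 kcal/mol, which counts as about the same, both in electronic energy in the gas phase. For the second single-point level, set against B3LYP-D3(BJ)/def2-SVP, ωB97X-D/def2-SVP//B3LYP-D3(BJ)/def2-SVP raises the barrier, counted from the reactant at its lowest located minimum, by 1.9 kcal/mol, both in electronic energy in the gas phase.

Now for the barriers, the figures a chemist writes down. With the saddle point and the minima on both sides kept as optimised at B3LYP-D3(BJ)/def2-SVP, the barrier in electronic energy above the reactant at its lowest located minimum in the gas phase comes to 7.7 kcal/mol at B3LYP-D3(BJ)/def2-SVP, 8.7 kcal/mol at PBE0-D3(BJ)/def2-TZVP and 9.6 kcal/mol at ωB97X-D/def2-SVP.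

That leaves the open chain against the ring. The ring closure comes with a -8.0 kcal/mol reaction energy in electronic energy between the separate, relaxed molecules of the two sides at B3LYP-D3(BJ)/def2-SVP in the gas phase. A second figure for the step is a -12.7 kcal/mol reaction energy in electronic energy between the separate, relaxed molecules of the two sides at PBE0-D3(BJ)/def2-TZVP//B3LYP-D3(BJ)/def2-SVP in the gas phase. The third figure for the step is a -13.9 kcal/mol reaction energy in electronic energy between the separate, relaxed molecules of the two sides at ωB97X-D/def2-SVP//B3LYP-D3(BJ)/def2-SVP in the gas phase.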